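The forecaster could see the structures, the bonds that change, the level, the medium and what was asked, and it could see no number of the calculation.

The step as drawn: `c1cc(/[CH:6]=[CH:2]/[CH2:9][S:4][C:3]#[N:8])co1>>c1cc([C@@H:6]([N:8]=[C:3]=[S:4])[CH:2]=[CH2:9])co1`.

As drawn, from left to right, this step is a [3,3]-sigmatropic rearrangement of an allylic cyanate or thiocyanate to an isocyanate or isothiocyanate.

Reading the drawing from the left: a five-membered furan ring carries C6, C6 is double-bonded to C2, C2 is joined to C9, C9 to S4, S4 to C3, and C3 is triple-bonded to N8. On the right the furan ring still sits on C6, but C6 now holds N8, and the chain ends in a methylene carbon, C9. N8-C6 forms and S4-C9 breaks. C9-C2 rises to a double bond and C2-C6 drops to a single bond. C3-S4 rises to a double bond, and N8-C3 is drawn triple on the left and double on the right. So the nitrogen end of one fragment reaches the far end of the other, and the six reacting atoms lie in one ring.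

The forecaster pictured those six atoms as a cyclic transition state. It reasoned that the allyl fragment would carry some positive character and that the thiocyanate fragment would carry some negative character. It expected the furan on C6 to stabilise that charge distribution. It reasoned that the incoming nitrogen would stay fairly far away while the sulfur-carbon bond would already be well stretched. So one would expect S4-C9 to be considerably longer than a normal single bond and N8-C6 to be still long. The forecaster concluded that the two bond changes would be roughly balanced and that the transition state would be central. It expected a moderate barrier and guessed that donation from the furan would shave a little off.

Now the calculation, starting with the bond that has to break. The path starts with S4-C9 measuring 1.88 Å at the reactant end of the path. The optimised transition state has S4-C9 measuring 2.85 Å at the transition state. The forecast of 2.45 Å for S4-C9 is 0.40 Å shorter than the calculated value.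

Next, the bond that has to form. It ends up as N8-C6 measuring 1.45 Å at the product end of the path. The transition state has N8-C6 measuring 2.12 Å at the transition state. The forecast of 2.25 Å for N8-C6 is 0.13 Å longer than the calculated value and counts as a hit.

How far have the bonds come? For this question, charges are IAO charges and bond orders are Wiberg bond orders in the IAO basis, at B3LYP-D3(BJ)/def2-SVP. The transition state has an N8-C6 bond order of 0.32 at the transition state and an S4-C9 bond order of 0.19. The two bonds around C3 stand at a C3-S4 bond order of 1.57 and an N8-C3 bond order of 2.35. The carbon chain carries a C9-C2 bond order of 1.68 and a C2-C6 bond order of 1.27. In terms of progress, N8-C6 stands at 33% of its change in bond order, and S4-C9 stands at 80% of its change in bond order. The two bond changes are thus less balanced than the forecaster expected, with the breaking of S4-C9 ahead of the forming of N8-C6. On average the two forming and breaking bonds stand at 56% of their change in bond order, with a synchronicity of 0.58 at the transition state. The blind forecast that the transition state would be central holds: the transition state is central. Along the path the bonds change in one stage.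

On to the energies. For these, here the level is ωB97X-D/def2-TZVP//B3LYP-D3(BJ)/def2-SVP in the gas phase, energies are told in electronic energy with zero-point energy and a barrier is measured from the minimum at the reactant end of the path, save where something else is named. The two ends of the path are separated by a 0.3 kcal/mol reaction energy in electronic energy with zero-point energy between the minima at the two ends of the path at ωB97X-D/def2-TZVP//B3LYP-D3(BJ)/def2-SVP in the gas phase. Two runs with a surrounding medium belong in these notes as well. At B3LYP-D3(BJ)/def2-SVP, in electronic energy, the SMD (solvation model based on density) continuum model of acetonitrile in place of the gas phase lowers the barrier, counted from the reactant at its lowest located minimum, by 1.2 kcal/mol. Also, at B3LYP-D3(BJ)/def2-SVP, in electronic energy, the SMD (solvation model based on density) continuum model of toluene in place of the gas phase moves the barrier, counted from the reactant at its lowest located minimum, by 0.8 kcal/mol: the two values count as about the same. Now the climb itself, across the methods: the barrier in electronic energy with zero-point energy above the minimum at the reactant end of the path in the gas phase, always with the saddle point and the minima on both sides as optimised at B3LYP-D3(BJ)/def2-SVP, comes to 17.2 kcal/mol at B3LYP-D3(BJ)/def2-SVP, 16.4 kcal/mol at B3LYP-D3(BJ)/6-31G(d), 20.8 kcal/mol at PBE0-D3(BJ)/def2-SVP, 24.2 kcal/mol at ωB97X-D/6-311+G(d,p) and 25.6 kcal/mol at ωB97X-D/def2-TZVP. The blind forecast of 27.0 kcal/mol for the barrier in electronic energy with zero-point energy above the minimum at the reactant end of the path at ωB97X-D/def2-TZVP//B3LYP-D3(BJ)/def2-SVP in the gas phase lies 1.4 kcal/mol over the calculated value and counts as a hit.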